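The bonds to be made and broken are read from the labelled reaction `N#C[C:2]1=[C:4](c2c(F)c(F)c(F)c(F)c2F)[C@H:9]2O[C@@H:3]1[CH:1]=[CH:5]2>>N#C[c:2]1[c:4](-c2c(F)c(F)c(F)c(F)c2F)[cH:9]o[cH:3]1.[CH:5]#[CH:1]`. The step drawn here, read from left to right, is a retro-Diels-Alder loss of an alkyne from a 7-oxanorbornadiene to a furan. Two bonds break, C9-C5 and C3-C1, and none forms; four further bonds change their order. The reactant is bicyclic. A six-membered carbocycle runs through C2, C4, C9, C5, C1 and C3, and one oxygen atom bridges its two bridgehead carbons, C3 and C9, each of which bears one hydrogen. This bridge divides the skeleton into two five-membered rings that share the oxygen, C3 and C9: one ring holds C2 and C4, the other holds C1 and C5. Each of these rings contains one carbon-carbon double bond, C4-C2 in the first and C1-C5 in the second. C2 bears a cyano group and C4 bears a pentafluorophenyl group, a benzene ring with fluorine on its five free positions. C1 and C5 each bear one hydrogen. The two bonds that break tie the bridgeheads to the hydrogen-bearing double bond, with C9 joined to C5 and C3 joined to C1. In the same step, C1-C5 rises to a triple bond, and that two-carbon unit leaves as acetylene. C9-C4 rises to a double bond, C2-C3 rises to a double bond, and C4-C2 drops to a single bond. The new ring is the five-membered furan of the oxygen, C3, C2, C4 and C9, in which each bridgehead carbon now bears its hydrogen as a ring member beside the oxygen.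

Electronic energies in the gas phase, barriers from the reactant at its lowest located minimum; both levels on geometries from B3LYP-D3(BJ)/def2-SVP. -0.1 kcal/mol: by so much this step's barrier moves from B3LYP/def2-SVP, 40.0 kcal/mol, to B3LYP-D3(BJ)/def2-SVP, 39.9 kcal/mol. Eight of ten of the 193 steps of its class computed alike show a move between -0.5 kcal/mol and +0.7 kcal/mol, with a median of 0.0 kcal/mol: this step lies inside that span. A small median move, 0.0 kcal/mol: what counts on a next step of this class computed alike is the allowance, 0.7 kcal/mol around the barrier at B3LYP/def2-SVP with the median added: it held in eight of ten or more of these steps. For this step too the sum came within the allowance: 40.0 kcal/mol, 0.1 kcal/mol from its barrier at B3LYP-D3(BJ)/def2-SVP; without the median added the miss is 0.1 kcal/mol; this step is one of the 193 steps counted.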